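`N#Cc1ccc(C[N+:9]([B-:2](F)(F)[CH2:1][CH:4]=[CH2:7])=[CH2:5])cc1`

Which bonds have to be made and broken in this step?

C7-C5 has to be made and C1-B2 has to be broken, in the reaction as drawn: `N#Cc1ccc(C[N+:9]([B-:2](F)(F)[CH2:1][CH:4]=[CH2:7])=[CH2:5])cc1>>N#Cc1ccc(C[N:9]([B:2](F)F)[CH2:5][CH2:7][CH:4]=[CH2:1])cc1`. As drawn, from left to right, this step is a transfer of the allyl group from boron to the imine carbon within the adduct of an allylborane with an imine, over a ring of six, giving an aminoborane.

Let us read the reactant, `[CH2:7]=[CH:4][CH2:1][B-:2](F)(F)[N+:9](=[CH2:5])Cc1ccc(C#N)cc1`, atom by atom. B2 bears the formal negative charge and carries two fluorines, the allyl group through its methylene carbon C1, and N9. N9 bears the formal positive charge. Besides B2 it holds a benzyl group, whose benzene ring has a cyano group para to the benzylic carbon, and it is double-bonded to C5, a methylene end with two hydrogens. The allyl group runs from C1 through C4, which has one hydrogen, to C7, a methylene end double-bonded to C4.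

Now take the changes one at a time. The new bond C7-C5 joins the methylene end of the allyl group to the methylene end of the imine. N9-C5 drops to a single bond. C7-C4 drops to a single bond, and C4-C1 rises to a double bond.

The product is `[CH2:1]=[CH:4][CH2:7][CH2:5][N:9](Cc1ccc(C#N)cc1)[B:2](F)F`. Its B2 is bound to the two fluorines and N9, and neither B2 nor N9 bears a formal charge. The chain on N9 reads C5, C7, C4, C1, with C1 as its methylene end.

In the calculation, the saddle point has the six reacting atoms B2, C1, C4, C7, C5 and N9 in a ring with the shape of a boat.

Every structure stays as optimised in the gas phase; a solvent model changes the energy alone; the zero of every barrier is the reactant at its lowest located minimum; the barriers told here are electronic energies, all at B3LYP-D3(BJ)/def2-SVP.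

This step's barrier is 10.9 kcal/mol in the gas phase and 13.2 kcal/mol in a conductor-like polarizable continuum model of acetonitrile: the change of medium shifts the barrier by +2.3 kcal/mol.

In the class as counted, 81 steps, the shift of the barrier has +2.1 kcal/mol as its median and +0.9 kcal/mol to +3.2 kcal/mol as the span of eight in ten; this step, itself counted, lies within that span.

With a further step of the class in view, to get the barrier in the conductor-like model of acetonitrile, add 2.1 kcal/mol to the one in the gas phase; the margin on that is 1.2 kcal/mol, the span's greatest distance from the median; the margin takes up the spread of the shift: how near a continuum model comes to a real solvent is another matter; at 1.2 kcal/mol the margin is over half of the median's 2.1 kcal/mol: the rule says which way the barrier shifts rather than how far.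

For the step at hand, 10.9 kcal/mol plus 2.1 kcal/mol gives 13.0 kcal/mol, and the calculation in the conductor-like model of acetonitrile has 13.2 kcal/mol, a distance of 0.2 kcal/mol, inside the margin; without the 2.1 kcal/mol of the rule the gap is 2.3 kcal/mol.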